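The question is how far the barrier of the step `O=[c:4]1[o:7][c:5](-c2ccc(Oc3ccccc3)o2)[n:2][s:9]1>>O=[C:4]=[O:7].c1ccc(Oc2ccc([C:5]#[N+:2][S-:9])o2)cc1` differs between two kinds of calculation on one set of geometries, and what a next step of its class leaves to allow for. On C4 sits a carbonyl oxygen outside the ring, and on C5 sits a furan ring, joined through a carbon next to the furan oxygen. The step drawn here, read from left to right, is a loss of carbon dioxide from a 1,3,4-oxathiazol-2-one to a nitrile sulfide. The reactant is one neutral molecule with no formal charges as drawn. Its five-membered ring runs from C4 to O7, C5, N2 and S9, and closes back onto C4. C4 thus bears the carbonyl oxygen, O7 and S9, while C5 bears O7, N2 and the furan ring. The other carbon next to the furan oxygen carries a phenoxy group, an oxygen bridge to a phenyl ring. Two ring bonds break: C5-O7 and S9-C4. These two cuts divide the ring into two fragments, one holding C4 and O7, the other holding C5, N2 and S9. C4-O7 rises to a double bond, and C4 now bears two double bonds to oxygen in carbon dioxide, a separate molecule. C5-N2, a double bond in the ring as drawn, is a triple bond in the other product. There N2 carries a formal positive charge, and S9, bonded to N2 alone, ends the chain with a formal negative charge. C5 keeps its furan ring. Both barriers are electronic energies in the gas phase, counted from the reactant at its lowest located minimum, on geometries from B3LYP-D3(BJ)/def2-SVP. From B3LYP-D3(BJ)/def2-SVP to ωB97M-V/def2-TZVP this step's barrier goes from 32.3 kcal/mol to 37.8 kcal/mol: by +5.5 kcal/mol. Of its class 97 steps are computed alike: for them that move has a median of +7.5 kcal/mol, and eight of ten lie between +6.5 kcal/mol and +8.0 kcal/mol: this step lies under the lower end of that span. Add the class's median to a barrier at B3LYP-D3(BJ)/def2-SVP: in eight of ten or more of these steps the sum lay within 1.0 kcal/mol of the barrier at ωB97M-V/def2-TZVP; on a next step of the class allow for as much. This step's own sum, 39.8 kcal/mol, misses its barrier at ωB97M-V/def2-TZVP by 2.0 kcal/mol: more than the allowance.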